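Here is the step on the board, with every reacting atom numbered: `C[C:1](C)(/[CH:3]=[CH:2]/c1ccc([N+](=O)[O-])cc1)[S:7][C:6]#[N:8]>>C[C:1](C)=[CH:3][C@H:2](c1ccc([N+](=O)[O-])cc1)[N:8]=[C:6]=[S:7]`.

The forecaster thought that the two methyl groups would make C1 tertiary and able to carry partial positive charge. As drawn, from left to right, this step is a [3,3]-sigmatropic rearrangement of an allylic cyanate or thiocyanate to an isocyanate or isothiocyanate.

Before we go on with that thought, let us read the two sides as drawn. On the left, C1 carries two methyl groups and S7, C3 is joined to C2 by a double bond, and C2 carries the nitrophenyl ring. S7 is bonded to C6, and C6 is joined to N8 by a triple bond. On the right, N8-C2 is a new bond and S7-C1 is lost. C3-C2 drops to a single bond and C1-C3 rises to a double bond. C6-S7 rises to a double bond as well, and N8-C6 is drawn as a double bond. The reacting atoms C1, C3, C2, N8, C6 and S7 form a ring of six atoms at the transition state.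

Now back to the forecaster, and let us take its reasoning slowly. It reasoned that S7-C1 should therefore loosen readily. The forecaster reasoned that the nitrophenyl ring on C2 would resist positive charge at that carbon. It inferred that this would make the arrangement of the six atoms looser. For the height of the barrier, the forecaster argued that the tertiary centre should lower it somewhat. It argued that the nitrophenyl ring should raise it slightly. The forecaster pictured a loose transition state with S7-C1 stretched and N8-C2 still long. It reasoned that sulfur would leave before nitrogen arrived. The forecaster judged that the two ends of the path would lie close in energy. It concluded that the transition state would be neither clearly early nor late, and that central would be the right word for it.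

We now turn to the calculation. Before any energy goes on the board, we agree on one convention: unless the sentence names something else, read every energy as electronic energy at ωB97M-V/def2-TZVP on geometries from B3LYP-D3(BJ)/def2-SVP in the gas phase and every barrier as measured from the minimum at the reactant end of the path.

How high is the saddle point? The calculation gives a barrier of 23.8 kcal/mol in electronic energy above the minimum at the reactant end of the path at ωB97M-V/def2-TZVP//B3LYP-D3(BJ)/def2-SVP in the gas phase. The blind forecast of 24.0 kcal/mol for the barrier in electronic energy above the minimum at the reactant end of the path at ωB97M-V/def2-TZVP//B3LYP-D3(BJ)/def2-SVP in the gas phase came out 0.2 kcal/mol too high, which counts as a hit.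

And the two ends of the path? Here we write down a reaction energy that comes to -1.7 kcal/mol in electronic energy between the minima at the two ends of the path at ωB97M-V/def2-TZVP//B3LYP-D3(BJ)/def2-SVP in the gas phase. The path has a single stage.

Let us draw the geometry next, taking the bond that breaks. The optimised structures place S7-C1 at 1.92 Å at the reactant end of the path and S7-C1 at 2.96 Å at the transition state. The forecast of 2.55 Å for S7-C1 came out 0.41 Å too short.

Now the bond that forms. The optimised saddle point has N8-C2 at 2.17 Å. The forecast of 2.25 Å for N8-C2 came out 0.08 Å too long, which counts as a hit. Past that point, the product end of the path has N8-C2 at 1.45 Å at the product end of the path.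

Lengths are one view of the ring, and the electrons are another, for which we need a second convention: charges are IAO charges and bond orders are Wiberg bond orders in the IAO basis, at B3LYP-D3(BJ)/def2-SVP.

What happens to the charge on the two ends of the sulfur, carbon and nitrogen unit? At the sulfur the charges go from 0.19 e on S7 at the reactant end of the path to -0.08 e on S7 at the transition state. At the nitrogen they go from -0.23 e on N8 at the reactant end of the path to -0.34 e on N8 at the transition state.

Now we go round the ring at the saddle point, bond by bond. The two bonds that form and break carry a bond order of 0.28 for N8-C2 and a bond order of 0.14 for S7-C1. The three carbons of the allyl part show a bond order of 1.55 for C1-C3 and a bond order of 1.33 for C3-C2. The unit that holds C6 shows a bond order of 1.56 for C6-S7 and a bond order of 2.36 for N8-C6.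

How far has each of the two main bonds come? N8-C2 has made 29% of its change in bond order, and S7-C1 has made 84% of its change in bond order. On average the two forming and breaking bonds stand at 57% of their change in bond order, and the calculation has a synchronicity of 0.51 at the transition state.

As to where the saddle point stands on the path, the blind forecast that the transition state would be central holds: the saddle point is central.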